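Student: What does this peracid do to the dichloropyridine, atom by atom?

Tutor: Read the groups at the reacting atoms straight off the drawing: `Clc1cc(Cl)c[n:3]c1.C1CC1[C:9](=[O:7])[O:1][OH:6]>>Clc1cc(Cl)c[n+:3]([O-:6])c1.C1CC1[C:9]([OH:7])=[O:1]`.

The step drawn here, read from left to right, is an oxidation of a pyridine at nitrogen to its N-oxide by a peracid.

Two molecules stand on the left. The dichloropyridine `Clc1c[n:3]cc(Cl)c1` is a six-membered ring. N3 is its one nitrogen, and each of the two chlorine atoms stands on a ring carbon one atom removed from N3. The peracid `[O:7]=[C:9]([O:1][OH:6])C1CC1` carries a three-membered carbon ring. That ring stands on C9, which has a double bond to O7 and a single bond to O1; O1 is bonded to O6, and O6 to H6.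

Two molecules stand on the right as well: `[O-:6][n+:3]1cc(Cl)cc(Cl)c1`, the oxide of that pyridine, and `[O:1]=[C:9]([OH:7])C1CC1`, cyclopropanecarboxylic acid. Two bonds are new on the product side, N3-O6 and H6-O7. Two bonds are gone, O6-H6 and O6-O1. O6 is the oxygen that the ring receives, and in the drawn product N3 carries a formal plus charge and O6 a formal minus charge, which leaves that molecule neutral overall. The former H6 now stands on O7, in the acid. At C9, O1-C9 rises to a double bond and C9-O7 drops to a single bond.

Each reaction energy is the difference between the separate, relaxed molecules of the two sides: what the product side has, less what the reactant side has; the geometries, the harmonic frequencies and the energies all come from one level, B3LYP-D3(BJ)/def2-SVP in the gas phase; in this class two molecules become two others; for the free energies every species is an ideal gas at 1 atm and 298.15 K; the entropy term is minus the temperature times the change of entropy, product side less reactant side, a plus sign for entropy lost.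

In electronic energy the reaction energy is -23.1 kcal/mol, in free energy -22.2 kcal/mol: this step's correction comes to +0.9 kcal/mol.

As many molecules come out as went in, so free motion is neither won nor lost to speak of: the entropy term alone comes to +0.4 kcal/mol; the rest of the correction, +0.5 kcal/mol, is zero-point energy and thermal enthalpy.

Across all classes, over 2,488 computed steps in which two molecules become two others (none larger than 24 non-hydrogen atoms), the corrections have +1.9 kcal/mol as their median, and four in five of them lie from -0.1 kcal/mol to +3.9 kcal/mol; a step of an unknown class can go by the rule by the count of molecules: its electronic reaction energy alone, with a margin of 3.9 kcal/mol. A step run backwards has the opposite correction, though, so that estimate holds only for steps like those counted.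

+1.0 kcal/mol is the median correction of 58 counted steps of this one class; four in five of them lie from +0.8 kcal/mol to +1.7 kcal/mol; this step's own correction lies inside that range.

The class's own rule puts the reaction energy in free energy of a further step of the class at its electronic reaction energy plus 1.0 kcal/mol, margin 0.7 kcal/mol, the greatest distance from the median inside that range; at least four in five of the counted steps lie within it; a margin here is on the correction alone, not on the reaction energy's own accuracy; 0.7 kcal/mol on a median correction of 1.0 kcal/mol: more than half: what the class adds for a further step is the direction of the correction more than a number.

Here the rule by the count of molecules leaves -23.1 kcal/mol as it stands, and the calculation gives -22.2 kcal/mol: a gap of 0.9 kcal/mol, inside that rule's margin of 3.9 kcal/mol.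

With the class known, -23.1 kcal/mol plus 1.0 kcal/mol comes to -22.1 kcal/mol, which leaves 0.1 kcal/mol to the computed -22.2 kcal/mol, inside the class's margin of 0.7 kcal/mol; on this step the class's rule is the closer of the two.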